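Which bonds change in `CN(C)C(=O)[C@H]1C[C@@H:8]2[CH:6]=[CH:1][C@H:4]1[N:9]=[N:3]2>>CN(C)C(=O)[C@H]1C[CH:8]=[CH:6][CH:1]=[CH:4]1.[N:3]#[N:9]`, and how high is the barrier? As drawn, from left to right, this step is a retro-Diels-Alder loss of dinitrogen from the bicyclic adduct of an azine and an alkene. Two bonds have to break, C8-N3 and N9-C4. Both belong to one bridge of the reactant: N3 and N9 are doubly bonded to each other and span C8 and C4, the two bridgehead carbons, each of which bears one hydrogen. A second bridge joins the same two carbons through C6 and C1, the ends of a carbon-carbon double bond, each with one hydrogen. The third bridge runs from C8 through a methylene group to a carbon that bears a hydrogen and the dimethylamide group and is bonded to C4. Each ring of the bicycle holds six atoms. N3-N9 rises to a triple bond, in the dinitrogen that leaves. C8-C6 rises to a double bond, C4-C1 rises to a double bond, and C1-C6 drops to a single bond. The six-membered carbocycle now has two double bonds in a row, joined through C1-C6, and C8 and C4 each bear a hydrogen and no nitrogen. Geometries from B3LYP-D3(BJ)/def2-SVP; on them electronic energies in the gas phase, barriers from the reactant at its lowest located minimum. This step's barrier reads 6.2 kcal/mol at B3LYP/def2-SVP and 6.4 kcal/mol at B3LYP-D3(BJ)/def2-SVP, a move by +0.2 kcal/mol. That move has a median of +0.3 kcal/mol in its class (376 steps computed alike) and runs from +0.1 kcal/mol to +0.6 kcal/mol in eight of ten: this step lies inside that span. The class's median move is small, +0.3 kcal/mol, so it is the allowance that counts; for a next step computed alike expect the barrier at B3LYP-D3(BJ)/def2-SVP within 0.3 kcal/mol of its barrier at B3LYP/def2-SVP plus the class's median: in the class itself that held for eight of ten or more of the steps. If nothing is added, this step's barrier at B3LYP/def2-SVP is 0.2 kcal/mol off the one at B3LYP-D3(BJ)/def2-SVP; with the median added the sum reads 6.5 kcal/mol and misses by 0.1 kcal/mol: within the allowance. The 376 steps counted do not include this step.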